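Which bonds change in the step `C([N+]([O-])=O)(/N=N/c1c(C)cc(C)cc1C)=C1\N(CCN1Cc1cnc(s1)Cl)[C:2]([O:5][C:8]([CH3:6])(C)C)=[O:3]>>c1nc(Cl)sc1CN1CCN(/C1=C([N+]([O-])=O)/N=N/c1c(cc(cc1C)C)C)[C:2](=[O:5])[OH:3].[C:8](=[CH2:6])(C)C`, how far has each changed at the transition state, and how large is the barrier?

O3-H6 has to form, and O5-C8 and C6-H6 have to break. Atom H6 is bonded to C6 in the reactant and to O3 in the product. In the drawn product, C2-O3 becomes a single bond, C2-O5 becomes a double bond, and C8-C6 rises to a double bond. As drawn, the step is a loss of isobutene from a tert-butyl carbamate.

Read as a chain, the reacting atoms are O3, C2, O5, C8, C6 and H6. C2 carries O3, O5 and a ring nitrogen. C8 carries O5, C6 and two further methyl groups, and C6 is itself a methyl carbon. The ring in question has five members and a second nitrogen, which bears a chlorothiazole ring through a methylene group. The ring carbon between the two nitrogens is double-bonded to a carbon with a nitro group and an azo link to a trimethylphenyl ring.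

How far apart are O5 and C8 at the transition state? How far is H6 from C6 and from O3 there? And what has become of the bonds at C2 and of C8-C6?

In the reactant, the calculation gives O5-C8 of length 1.48 Å at the path's reactant end and a C6-H6 distance of 1.09 Å at the reactant end of the path. The optimised saddle point shows lengths of 1.51 Å for O3-H6 and 2.38 Å for O5-C8 and 1.20 Å for C6-H6. The product has an O3-H6 distance of 0.99 Å at the product end.

In what comes next, GFN2-xTB supplied the Wiberg bond orders. Of the two bonds that break, what is left at the transition state? The computed structure has an O5-C8 bond order of 0.11 in the transition state and a C6-H6 bond order of 0.60. For the bond that forms, the same structure has an O3-H6 bond order of 0.20. What do the bonds drawn as single or double on either side look like in this picture? The saddle point carries a C2-O3 bond order of 1.43, a C2-O5 bond order of 1.52 and a C8-C6 bond order of 1.35.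

Now the energies. For these, barriers count from the minimum at the start of the path, as gas-phase electronic energy. OrbMol v2 (a neural network potential) yielded both geometries and energies. The potential was built to copy ωB97M-V/def2-TZVPD. The electronic energies were corrected by a small network taught on similar steps at the potential's target DFT level. What is the barrier? This step has a barrier that comes to 35.6 kcal/mol. Where does the step come out in energy? The computation finds an energy of reaction of 9.7 kcal/mol between the two end minima, the products staying together as one complex. The barrier is that of a single starting conformer. The electronic energies include no zero-point energy, and a hydrogen moves in this step.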